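Let us put the step on the board and read it: `CN(C)C(=O)[C:2](/[CH:9]=[N:6]/C)=[N+:8]=[N-:1]>>CN(C)C(=O)[c:2]1[cH:9][n:6](C)[n:1][n:8]1`. C2 carries the dimethylamide group and the diazo unit, with N8 bound to C2 and N1 at the far end of that unit. C2 is also bonded to C9, a carbon with one hydrogen. C9 is doubly bonded to N6, and N6 carries a methyl group. The step drawn here, read from left to right, is a ring closure of an alpha-diazoimine to a 1,2,3-triazole. The product as drawn holds a five-membered ring. N6-N1 is the one new bond we have to make, C2-C9 gains double-bond character, and N6-C9 drops to a single bond.

What should such a closure cost? The forecaster pictured the lone pair of N6 swinging onto N1. It reasoned that the price would lie mainly in bending the linear diazo unit and in bringing N6 into bonding distance. The forecaster thought that the dimethylamide group would spread the negative charge of C2 in the open form and would raise the barrier. The forecaster argued that the triazole ring would gain aromatic stabilization and a new bond at the expense of some conjugation between the diazo group and the amide. It expected the closure to run downhill, with the carbonyl group trimming the drop.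

Before any number, a word on our terms: what follows is electronic energy at ωB97M-V/def2-TZVP on geometries from B3LYP-D3(BJ)/def2-SVP in the gas phase wherever nothing else is named, with each barrier counted from the reactant at its lowest located minimum. The closure faces a barrier in electronic energy above the reactant at its lowest located minimum at ωB97M-V/def2-TZVP//B3LYP-D3(BJ)/def2-SVP in the gas phase that comes to 8.4 kcal/mol. The blind forecast of 12.0 kcal/mol for the barrier in electronic energy above the reactant at its lowest located minimum at ωB97M-V/def2-TZVP//B3LYP-D3(BJ)/def2-SVP in the gas phase came out 3.6 kcal/mol too high.

Now we ask where the count begins. The path itself has a minimum at its reactant end, and we may start from that point too. From there we read a barrier in electronic energy above the minimum at the reactant end of the path at ωB97M-V/def2-TZVP//B3LYP-D3(BJ)/def2-SVP in the gas phase that comes to 8.4 kcal/mol.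

Next we hold the geometries still and vary only the level of theory. The barrier in electronic energy above the reactant at its lowest located minimum in the gas phase, always with the saddle point and the minima on both sides as optimised at B3LYP-D3(BJ)/def2-SVP, comes to 5.7 kcal/mol at B3LYP-D3(BJ)/def2-SVP, 5.7 kcal/mol at B3LYP-D3(BJ)/6-31G(d), 10.5 kcal/mol at M06-2X/def2-TZVP, 6.9 kcal/mol at ωB97X-D/def2-SVP and 8.4 kcal/mol at ωB97M-V/def2-TZVP. Let us take the shifts one at a time, each against the level of the geometries. In the first comparison, in electronic energy in the gas phase, the change from B3LYP-D3(BJ)/def2-SVP to B3LYP-D3(BJ)/6-31G(d)//B3LYP-D3(BJ)/def2-SVP moves the barrier, counted from the reactant at its lowest located minimum, by 0.0 kcal/mol, which counts as about the same. In the second, in electronic energy in the gas phase, the change from B3LYP-D3(BJ)/def2-SVP to ωB97X-D/def2-SVP//B3LYP-D3(BJ)/def2-SVP raises the barrier, counted from the reactant at its lowest located minimum, by 1.2 kcal/mol. In the third, in electronic energy in the gas phase, the change from B3LYP-D3(BJ)/def2-SVP to M06-2X/def2-TZVP//B3LYP-D3(BJ)/def2-SVP raises the barrier, counted from the reactant at its lowest located minimum, by 4.8 kcal/mol.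

Where does the step lead? We end on the drawn product, the triazole `CN(C)C(=O)c1cn(C)nn1`, and we look at the step from end to end. For the ring closure as a whole we write down a reaction energy of -26.5 kcal/mol in electronic energy between the minima at the two ends of the path at ωB97M-V/def2-TZVP//B3LYP-D3(BJ)/def2-SVP in the gas phase. Beside it we set a reaction energy of -23.4 kcal/mol in electronic energy between the minima at the two ends of the path at B3LYP-D3(BJ)/def2-SVP in the gas phase. The closing entry is a reaction energy of -26.5 kcal/mol in electronic energy between the separate, relaxed molecules of the two sides at ωB97M-V/def2-TZVP//B3LYP-D3(BJ)/def2-SVP in the gas phase. As for the energy of the whole step, the blind forecast of -28.0 kcal/mol for the reaction energy in electronic energy between the separate, relaxed molecules of the two sides at ωB97M-V/def2-TZVP//B3LYP-D3(BJ)/def2-SVP in the gas phase came out 1.5 kcal/mol too low, which counts as a hit.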